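Begin with what the drawing of the azide shows: `N#CC[N:6]=[N+:1]=[N-:2]`. N6 carries the cyanomethyl group through its methylene carbon, N1 is the central nitrogen with the formal positive charge, and N2 is the terminal nitrogen with the formal negative charge. Its partner is `C[C:7](C)=[CH:8]C1CCC1`. C7 bears two methyl groups and no hydrogen, while C8 bears one hydrogen and a cyclobutyl ring. The two ends of the azide differ, and the two ends of the double bond differ too. Each nitrogen end can meet each carbon end, and that gives the fork.

What has to be settled at the outset is which bonds each route must make. On the path named methyl-bearing carbon at terminal nitrogen, N6-C8 and N2-C7 form: `N#CC[N:6]=[N+:1]=[N-:2].C[C:7](C)=[CH:8]C1CCC1>>C[C:7]1(C)[N:2]=[N:1][N:6](CC#N)[C@H:8]1C1CCC1`. On the path named methyl-bearing carbon at substituted nitrogen, N6-C7 and N2-C8 form: `N#CC[N:6]=[N+:1]=[N-:2].C[C:7](C)=[CH:8]C1CCC1>>C[C:7]1(C)[N:6](CC#N)[N:1]=[N:2][C@@H:8]1C1CCC1`. In both drawings C7-C8 drops to a single bond, N6-N1 drops to a single bond, and a five-membered ring closes from N6, N1, N2, C7 and C8. The two products differ in where the pair of methyl groups stands: beside the terminal nitrogen N2, or beside N6 with its cyanomethyl group.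

Which pairing should a reader back from the structures alone? The forecaster reasoned that the cyanomethyl group would pull density out of the azide and lower its empty orbital. It reasoned that this empty orbital would sit mainly on N2 and would meet the filled orbital of the alkene. The two methyl groups on C7 were expected to push density toward C8, and C8 should then carry the larger share of that filled orbital. The matched pairing would then be N2 with C8 and N6 with C7. The forecaster thought that the approach of N6 to the two methyl groups would work against this pairing only in part. The forecaster expected that the path with the methyl-bearing carbon at substituted nitrogen would have the lower barrier.

Here the level is ωB97M-V/def2-TZVP//B3LYP-D3(BJ)/def2-SVP in the gas phase, energies are told in electronic energy and a barrier is measured from the separated molecules, save where something else is named. On the barriers themselves, the blind forecast that the methyl-bearing carbon at substituted nitrogen path would have the lower barrier does not hold: the barrier in electronic energy above the separated molecules at ωB97M-V/def2-TZVP//B3LYP-D3(BJ)/def2-SVP in the gas phase on the methyl-bearing carbon at substituted nitrogen path, 17.5 kcal/mol, and that on the methyl-bearing carbon at terminal nitrogen path, 17.2 kcal/mol, are about the same.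

Two energies leave open how each saddle point is built. At each transition state the reacting atoms form a ring of five atoms, and what has to be known next is the length of the two forming bonds in that ring. What are the two distances on the terminal-nitrogen path? N2-C7 at the transition state of the methyl-bearing carbon at terminal nitrogen path, 2.12 Å, is shorter than N6-C8, 2.25 Å. And on the other path, where each carbon has changed its nitrogen partner? N6-C7 at the transition state of the methyl-bearing carbon at substituted nitrogen path, 2.26 Å, is longer than N2-C8, 2.13 Å.

Distances are one measure, and the charges still to come need their terms fixed. By bond order is meant the Wiberg bond order in the IAO basis, by charge the IAO charge, at B3LYP-D3(BJ)/def2-SVP. Where along its path does each saddle point stand? The transition state is early in both paths.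

How far apart do the two barriers stand? The barrier in electronic energy above the separated molecules at ωB97M-V/def2-TZVP//B3LYP-D3(BJ)/def2-SVP in the gas phase of the methyl-bearing carbon at terminal nitrogen path and that of the methyl-bearing carbon at substituted nitrogen path lie 0.3 kcal/mol apart, which counts as about the same. The methyl-bearing carbon at terminal nitrogen path and the methyl-bearing carbon at substituted nitrogen path lie too close to name a winner.

What, then, can be told apart at the two transition states? The two alkene carbons are one place to look, with each of them now facing a different nitrogen on each path. The terminal-nitrogen path has a charge of 0.03 e on C7 at the transition state of the methyl-bearing carbon at terminal nitrogen path beside a charge of -0.09 e on C8. The other path has a charge of 0.08 e on C7 at the transition state of the methyl-bearing carbon at substituted nitrogen path beside a charge of -0.14 e on C8. And the two nitrogen ends? The two paths are about the same in the charge on N6 and the charge on N2, all at the transition state.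

What of the two products, once each ring has closed? The reaction energy in electronic energy between the separate, relaxed molecules of the two sides at ωB97M-V/def2-TZVP//B3LYP-D3(BJ)/def2-SVP in the gas phase on the methyl-bearing carbon at terminal nitrogen path, -36.4 kcal/mol, is lower than that on the methyl-bearing carbon at substituted nitrogen path, -35.2 kcal/mol.

One check remains, on the barriers from the method that supplied the geometries. The barrier in electronic energy above the separated molecules at B3LYP-D3(BJ)/def2-SVP in the gas phase on the methyl-bearing carbon at substituted nitrogen path, 11.0 kcal/mol, and that on the methyl-bearing carbon at terminal nitrogen path, 10.6 kcal/mol, are about the same.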